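Which bonds change in each of the two reactions, and what does the calculation find when they stand side by side? The first reaction is `O=[C:13](CO[CH:1]=[O:14])[NH2:10]>>O=[C:13]1CO[C@@H:1]([NH2:10])[O:14]1`, and the second reaction is `C[C:4](=[CH:12]N/[CH:9]=[N:11]/N)[CH3:2]>>C[C:4]([CH:12]1N[CH:9]1[NH:11]N)=[CH2:2]`.

The first reaction starts from an open chain with a carbonyl group at each end. At one end stands C13, the carbon of a primary amide, which holds a carbonyl oxygen and the amino nitrogen N10. From C13 a methylene group leads to an ester oxygen, and that oxygen is joined to C1, a formyl carbon that bears one hydrogen and the doubly bound O14. The molecule is an amide at one end and a formate ester at the other. Its hydrogens sit on N10, on the methylene carbon and on C1.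

Two bonds form and one breaks. The bond N10-C13 breaks, which takes the amino group off the amide carbon. N10-C1 forms, and the amino group now stands on C1. C13-O14 forms as well, and C1-O14 drops to a single bond. At the transition state the reacting atoms N10, C1, O14 and C13 form a ring of four atoms. The product holds a ring of five atoms, made of C13, the methylene carbon, the oxygen that was the ester oxygen, C1 and O14. C13 keeps its carbonyl oxygen and is now an ester carbon in the ring, C1 carries N10, two oxygens and its hydrogen, and the amide is gone.

Each barrier is counted from the minimum at the reactant end of the path; all stand at ωB97M-V/def2-TZVP on geometries from B3LYP-D3(BJ)/def2-SVP in the gas phase. Zero-point and thermal terms come from a frequency calculation at B3LYP-D3(BJ)/def2-SVP, at 298.15 K. The first reaction's barrier in kcal/mol: electronic energy 53.2; with zero-point energy 53.3; enthalpy 52.1; free energy (harmonic, 1 atm) 55.8; free energy (low modes after Grimme, 1 M) 55.0.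

The second reaction starts from a branched open chain with three nitrogens in it. At the branched end stands C4, which carries two methyl groups, one of them C2 with its hydrogen H2, and a double bond to C12. C12 is joined to a nitrogen with one hydrogen, and that nitrogen is joined to C9. C9 is doubly bound to N11, and N11 carries an amino group at the end of the chain. Bonds to hydrogen sit on the two methyl groups, on C12 and C9, on the nitrogen between them and on the terminal amino group.

Here too two bonds form and one breaks. C9-C12 forms and closes a ring of three atoms with the nitrogen between C9 and C12. The bond C2-H2 breaks, and N11-H2 forms, which carries H2 from the methyl carbon to N11. C4-C12 drops to a single bond, C2-C4 rises to a double bond, and C9-N11 drops to a single bond. At the transition state the reacting atoms H2, C2, C4, C12, C9 and N11 form a ring of six atoms. The product is an aziridine: C12 bears C4, which now holds a methyl group and the methylene end C2, and C9 bears N11, which holds the former H2 and the amino group.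

From electronic energy to free energy, the second reaction's barrier in kcal/mol reads 52.5 (electronic energy), 50.1 (zero-point energy added), 49.1 (enthalpy), 52.1 (free energy, harmonic, 1 atm), 51.4 (free energy, low modes after Grimme, 1 M).

A move of the standard state from 1 atm to 1 M changes neither free-energy barrier: one species goes in and one saddle point comes out in each reaction. The low modes' treatment after Grimme moves the first reaction's barrier by about -0.8 and the second's by about -0.6 kcal/mol in the last step, apart from the standard state.

Both reactants are open chains and both products hold a ring, of five atoms in the first reaction and of three in the second. In each reaction a double bond from carbon to a heteroatom ends as a single bond, to oxygen in the first and to nitrogen in the second. The first reaction moves an amino group between two carbons of its chain, and the second reaction moves a hydrogen from a carbon to a nitrogen. The atoms differ as well: the first reaction's chain carries three oxygens and one nitrogen, the second reaction's chain three nitrogens and five carbons. Held side by side, in the second reaction a hydrogen is among the atoms whose bonds form or break, in the first reaction none is; both start from one molecule and end as one; the two are paired because their electronic barriers lie within 5.0 kcal/mol, their heavy atoms within three, they share no molecule and are not of one class.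

The two barriers, within 1.0 kcal/mol of each other in electronic energy, lie 3.6 kcal/mol apart in free energy (low modes after Grimme, 1 M), the first reaction's the higher. Step by step, the first reaction's barrier less the second's changes by +2.5 with zero-point energy, by -0.2 on the way to enthalpy, by +0.7 on the way to free energy and by -0.1 kcal/mol in the last step: together +2.9 kcal/mol, from +0.7 kcal/mol in electronic energy to +3.6 kcal/mol in free energy (low modes after Grimme, 1 M); a plus raises the first reaction's barrier against the second's. Of the four steps zero-point energy moves the gap most; among pairs of this kind (a hydrogen at the changing bonds in one reaction alone; both from one molecule to one) chosen as this one is, computed alike, in which one step leads at all, it is that step in 74 of every 100. Zero-point energy shifts the second reaction's barrier by -2.4 and the first reaction's by +0.1 kcal/mol; the lower of the two steps is the second reaction's.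

The bond C2-H2 sits in one of the two methyl groups on C4, at the branched end of the chain. The drawings show five bonds to hydrogen at the start of the first reaction and eleven at the start of the second. Above 2,500 cm-1 the first reaction has five modes in the reactant and five at the saddle point, the second eleven and ten; in both the first count equals the number of bonds to hydrogen atoms; C2-H2, the one bond to hydrogen that breaks in the second reaction, stands beside one such mode that is missing at its saddle point; the first reaction has no bond to hydrogen that breaks and keeps every such mode. The modes above 2,500 cm-1 move the first reaction's barrier by -0.5 and the second's by -4.0 kcal/mol: the second reaction's part is the lower; all other modes together move the first's by +0.6 and the second's by +1.6 kcal/mol. In this pair, as in 79 of 100 of its kind, the lower zero-point step is that of the reaction with a hydrogen among the atoms whose bonds form or break; here every pair of the kind is counted, whichever step leads, and only the two zero-point steps are compared. Stretches of bonds to hydrogen make up the modes above 2,500 cm-1; the second reaction's saddle point has one such stretch fewer than the reactant, that of the bond to hydrogen that breaks, and that stretch's zero-point energy comes off the barrier; of the gap of 3.5 kcal/mol that the modes above 2,500 cm-1 put between the two zero-point steps, all other modes together close 1.0 kcal/mol again.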